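I start from the drawing: `[CH:4]#[N+:3][CH2-:8].O=[N+]([O-])c1ccc([C:6]#[CH:9])cc1>>O=[N+]([O-])c1ccc([C:6]2=[CH:9][CH2:8][N:3]=[CH:4]2)cc1`. On the left, C8 is a methylene end with a formal negative charge. It sits next to N3, which carries a formal positive charge. C4 stands on the other side of N3, triple-bonded to it, and carries one hydrogen. On the alkyne, C9 carries a hydrogen and C6 carries the para-nitrophenyl ring. I commit to the connections: C4-C6 forms, and C8-C9 forms. C6-C9 and N3-C4 are each drawn triple on the left and double on the right. The product ring has five members, and one of them is nitrogen.

As drawn, from left to right, this step is a 1,3-dipolar cycloaddition of a nitrile ylide to an alkyne.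

What should that cost? The forecaster reasoned that the ylide should be high-energy and strongly nucleophilic. It reasoned that the para-nitrophenyl group should make the alkyne electron-poor. It thought the nitro group would pull down the alkyne's empty orbital and push the barrier down. The forecaster expected a barrier paid only for bending the dipole and distorting the alkyne. The forecaster expected the whole step to release a great deal of energy. It reasoned that an unstable ylide and a triple bond would give way to two new sigma bonds. It assumed that a five-membered ring would cost little.

Now I need a number. What follows is electronic energy at ωB97M-V/def2-TZVP on geometries from B3LYP-D3(BJ)/def2-SVP in the gas phase, with each barrier counted from the separated molecules, wherever nothing else is named. The climb comes out as a barrier of 7.6 kcal/mol at ωB97M-V/def2-TZVP//B3LYP-D3(BJ)/def2-SVP in the gas phase, in electronic energy, above the separated molecules. The blind forecast of 6.0 kcal/mol for the barrier in electronic energy above the separated molecules at ωB97M-V/def2-TZVP//B3LYP-D3(BJ)/def2-SVP in the gas phase proved 1.6 kcal/mol too low, which counts as a hit.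

Next I move the zero. The two partners also form a complex, and I can count from there. That count gives a barrier of 10.4 kcal/mol at ωB97M-V/def2-TZVP//B3LYP-D3(BJ)/def2-SVP in the gas phase, in electronic energy, above the complex of the two partners. Now I check how far apart the two zeros lie on the geometry's own level. Counted from the complex of the two partners the barrier in electronic energy at B3LYP-D3(BJ)/def2-SVP in the gas phase is 4.1 kcal/mol higher than counted from the separated molecules. One caution: in a basis of this size each partner borrows the other's basis functions once the two are close, which lowers the complex and the transition state by a few kcal/mol against the separated molecules (basis-set superposition).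

I hold the geometries fixed and swap the method. The barrier in electronic energy above the separated molecules in the gas phase, always with the saddle point and the minima on both sides as optimised at B3LYP-D3(BJ)/def2-SVP, comes to 4.7 kcal/mol at B3LYP-D3(BJ)/def2-SVP, 5.9 kcal/mol at B3LYP-D3(BJ)/def2-TZVP, 6.5 kcal/mol at M06-2X/6-311+G(d,p), 4.4 kcal/mol at PBE0-D3(BJ)/def2-TZVP and 7.6 kcal/mol at ωB97M-V/def2-TZVP. I take the shifts one at a time. Within the same functional, from B3LYP-D3(BJ)/def2-SVP to B3LYP-D3(BJ)/def2-TZVP//B3LYP-D3(BJ)/def2-SVP the barrier, counted from the separated molecules, rises by 1.2 kcal/mol; both barriers are in electronic energy in the gas phase. Next, from B3LYP-D3(BJ)/def2-SVP to M06-2X/6-311+G(d,p)//B3LYP-D3(BJ)/def2-SVP the barrier, counted from the separated molecules, rises by 1.8 kcal/mol; both barriers are in electronic energy in the gas phase. Then, from B3LYP-D3(BJ)/def2-SVP to PBE0-D3(BJ)/def2-TZVP//B3LYP-D3(BJ)/def2-SVP the barrier, counted from the separated molecules, moves by 0.3 kcal/mol: the two values count as about the same; both barriers are in electronic energy in the gas phase.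

Where does the step lead? The path ends with a reaction energy of -88.3 kcal/mol at B3LYP-D3(BJ)/def2-SVP in the gas phase, in electronic energy, between the minima at the two ends of the path. The same ends show a reaction energy of -92.5 kcal/mol at ωB97M-V/def2-TZVP//B3LYP-D3(BJ)/def2-SVP in the gas phase, in electronic energy, between the minima at the two ends of the path. The separate molecules show a reaction energy of -95.3 kcal/mol at ωB97M-V/def2-TZVP//B3LYP-D3(BJ)/def2-SVP in the gas phase, in electronic energy, between the separate, relaxed molecules of the two sides. The blind forecast of -68.0 kcal/mol for the reaction energy in electronic energy between the separate, relaxed molecules of the two sides at ωB97M-V/def2-TZVP//B3LYP-D3(BJ)/def2-SVP in the gas phase proved 27.3 kcal/mol too high.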